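Look at `O=[C:5]1[CH:3]=[C:2](Cl)[C@@H:8]1F>>O=[C:5]=[CH:3]/[C:2](Cl)=[CH:8]\F` and start with the groups around the reacting atoms: C8 bears a fluorine and a hydrogen, C5 is a carbonyl carbon, and C2 bears a chlorine. As drawn, from left to right, this step is an electrocyclic ring opening of a cyclobutenone to a vinylketene. What is the molecule on the left? It is a four-membered ring with a ketone in it and one carbon-carbon double bond. And on the right? You have an open chain of four carbons with the oxygen at its ketene end. Which bond is lost? C5-C8 breaks. No bond forms between atoms that were apart on the left. What about the other bonds of the ring? C5-C3 rises to a double bond, and C5 ends up between two double bonds, one to oxygen and one to C3: that is the ketene unit. C2-C8 rises to a double bond, and C3-C2 drops to a single bond. What becomes of C8? It is a stereocentre on the left and an alkene carbon on the right. Both reaction energies are taken between the reactant and the product, each at its lowest located minimum, the reactant side's energy being taken off the product side's; everything here is at B3LYP-D3(BJ)/def2-SVP in the gas phase, the geometries and harmonic frequencies too; the class is one in which one molecule becomes another; free energies are for ideal gases at 298.15 K, each species at 1 atm. The correction of this step is -1.8 kcal/mol: its reaction energy is -5.4 kcal/mol in electronic energy and -7.2 kcal/mol in free energy. -1.2 kcal/mol is the entropy term by itself: with the count of molecules unchanged, translation carries over and rotation nearly so; zero-point energy and thermal enthalpy make up the other -0.6 kcal/mol of the correction. Across all classes, over 14,077 computed steps in which one molecule becomes another (none larger than 26 non-hydrogen atoms), the correction has a median of 0.0 kcal/mol, and four in five lie between -1.7 kcal/mol and +2.8 kcal/mol; a step of an unknown class can go by its electronic reaction energy alone, give or take 2.8 kcal/mol. For the 919 steps counted in this class alone the correction has a median of -1.8 kcal/mol and spans -2.7 kcal/mol to -0.9 kcal/mol in four cases of five; the step told here stands inside that range. The finer rule puts the reaction energy in free energy of a further step of the class at its electronic reaction energy less 1.8 kcal/mol, margin 0.9 kcal/mol (how far that range reaches from its median); it is the correction's spread that the margin measures: how accurate the reaction energy is at this level is another matter. Here the rule by the count of molecules leaves -5.4 kcal/mol as it stands, and the calculation gives -7.2 kcal/mol: a gap of 1.8 kcal/mol, inside that rule's margin of 2.8 kcal/mol. With the class's median, -5.4 kcal/mol less 1.8 kcal/mol, the estimate for this step, -7.2 kcal/mol, meets the computed value to the tenth; here the class's rule comes nearer.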